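What has to be known before anything else is what sits around the bonds that must change. The ring of `C[N:7]1[C:2](=[O:3])[C:5](=[O:4])[CH:8]=[C:10]1Br` has five atoms. N7 carries a methyl group, C2 carries O3 as a carbonyl, and its neighbour C5 carries O4 as a second carbonyl. C10, the other neighbour of N7, carries the bromine, and C8 links C10 to C5. The step as drawn is `C[N:7]1[C:2](=[O:3])[C:5](=[O:4])[CH:8]=[C:10]1Br>>C/[N:7]=[C:10](\Br)[CH:8]=[C:5]=[O:4].[C-:2]#[O+:3]`. As drawn, from left to right, this step is a loss of carbon monoxide from a pyrrole-2,3-dione to an imidoylketene.

Which bonds have to go? N7-C2 breaks and C2-C5 breaks, and C2 leaves with O3 as carbon monoxide. In the open chain, N7-C10 rises to a double bond, C5-C8 rises to a double bond, and C8-C10 drops to a single bond, while in the carbon monoxide C2-O3 rises to a triple bond.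

What should that cost? The forecaster reasoned that two ring bonds would have to break and that the ring would have to twist. It reasoned that the weak link between the two carbonyl carbons should soften the cost. The forecaster expected the departing fragment to help as well. For the overall balance, the forecaster thought that stable carbon monoxide would count in favour, but a ketene should be a high-energy group. It also expected the lactam's amide character to be traded for weaker imine conjugation. The forecaster concluded that the balance would tip uphill.

A height needs a convention. Unless something else is named, an energy here is an electronic energy at ωB97M-V/def2-TZVP on geometries from B3LYP-D3(BJ)/def2-SVP in the gas phase, and a barrier is counted from the reactant at its lowest located minimum. For this saddle point the calculation reaches a barrier of 37.3 kcal/mol in electronic energy above the reactant at its lowest located minimum at ωB97M-V/def2-TZVP//B3LYP-D3(BJ)/def2-SVP in the gas phase. The blind forecast of 32.0 kcal/mol for the barrier in electronic energy above the reactant at its lowest located minimum at ωB97M-V/def2-TZVP//B3LYP-D3(BJ)/def2-SVP in the gas phase lies 5.3 kcal/mol under the calculated value.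

Is that the only number worth quoting? The next kind of energy brings a barrier of 33.9 kcal/mol in electronic energy with zero-point energy above the reactant at its lowest located minimum at ωB97M-V/def2-TZVP//B3LYP-D3(BJ)/def2-SVP in the gas phase. The step then has a barrier of 34.8 kcal/mol in enthalpy above the reactant at its lowest located minimum at ωB97M-V/def2-TZVP//B3LYP-D3(BJ)/def2-SVP in the gas phase. The free energy brings a barrier of 32.1 kcal/mol in free energy (harmonic, 1 atm) above the reactant at its lowest located minimum at ωB97M-V/def2-TZVP//B3LYP-D3(BJ)/def2-SVP in the gas phase. What do the low modes do? Their treatment gives a barrier of 32.7 kcal/mol in free energy (low modes after Grimme, 1 atm) above the reactant at its lowest located minimum at ωB97M-V/def2-TZVP//B3LYP-D3(BJ)/def2-SVP in the gas phase.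

What remains to be fixed is the standard state. The standard state of a free energy for dissolved species is the reference concentration at which every species is counted. On that footing the step has a barrier of 32.1 kcal/mol in free energy (harmonic, 1 M) above the reactant at its lowest located minimum at ωB97M-V/def2-TZVP//B3LYP-D3(BJ)/def2-SVP in the gas phase. With the low modes treated as before, it has a barrier of 32.7 kcal/mol in free energy (low modes after Grimme, 1 M) above the reactant at its lowest located minimum at ωB97M-V/def2-TZVP//B3LYP-D3(BJ)/def2-SVP in the gas phase.

Does the height depend on the functional? On the geometries optimised at B3LYP-D3(BJ)/def2-SVP, the saddle point's and those of the minima on both sides, the barrier in electronic energy above the reactant at its lowest located minimum in the gas phase comes to 37.5 kcal/mol at B3LYP-D3(BJ)/def2-SVP, 36.7 kcal/mol at M06-2X/def2-TZVP, 39.8 kcal/mol at ωB97X-D/def2-TZVP and 37.3 kcal/mol at ωB97M-V/def2-TZVP. Set against the level of the geometries, going from B3LYP-D3(BJ)/def2-SVP to M06-2X/def2-TZVP//B3LYP-D3(BJ)/def2-SVP, in electronic energy in the gas phase, moves the barrier, counted from the reactant at its lowest located minimum, by 0.8 kcal/mol, which counts as about the same. In the same comparison, going from B3LYP-D3(BJ)/def2-SVP to ωB97X-D/def2-TZVP//B3LYP-D3(BJ)/def2-SVP, in electronic energy in the gas phase, raises the barrier, counted from the reactant at its lowest located minimum, by 2.3 kcal/mol.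

And a surrounding medium? Going from the gas phase to a conductor-like polarizable continuum model of toluene at B3LYP-D3(BJ)/def2-SVP, in electronic energy, raises the barrier, counted from the reactant at its lowest located minimum, by 2.5 kcal/mol, and going from the gas phase to the SMD (solvation model based on density) continuum model of toluene at B3LYP-D3(BJ)/def2-SVP, in electronic energy, raises the barrier, counted from the reactant at its lowest located minimum, by 3.9 kcal/mol. With the second solvent, going from the gas phase to a conductor-like polarizable continuum model of acetonitrile at B3LYP-D3(BJ)/def2-SVP, in electronic energy, raises the barrier, counted from the reactant at its lowest located minimum, by 4.6 kcal/mol, and going from the gas phase to the SMD (solvation model based on density) continuum model of acetonitrile at B3LYP-D3(BJ)/def2-SVP, in electronic energy, raises the barrier, counted from the reactant at its lowest located minimum, by 5.8 kcal/mol.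

Where does the step lead? The path shows a reaction energy in electronic energy between the minima at the two ends of the path at ωB97M-V/def2-TZVP//B3LYP-D3(BJ)/def2-SVP in the gas phase that comes to 20.3 kcal/mol. The geometry's level gives a reaction energy in electronic energy between the minima at the two ends of the path at B3LYP-D3(BJ)/def2-SVP in the gas phase that comes to 27.2 kcal/mol. The two sides show a reaction energy in electronic energy between the separate, relaxed molecules of the two sides at ωB97M-V/def2-TZVP//B3LYP-D3(BJ)/def2-SVP in the gas phase that comes to 22.3 kcal/mol. The blind forecast of 6.0 kcal/mol for the reaction energy in electronic energy between the separate, relaxed molecules of the two sides at ωB97M-V/def2-TZVP//B3LYP-D3(BJ)/def2-SVP in the gas phase lies 16.3 kcal/mol under the calculated value.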